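`C#[C:9][CH2:3][C:2](N)=[O:6]`

Look at what sits on the reacting atoms: C2 carries an amino group and a doubly bonded oxygen, O6, and next to it stands the methylene carbon C3, which holds an ethynyl group through its inner carbon, C9. Here is the drawing: `C#[C:9][CH2:3][C:2](N)=[O:6]>>C#[C:9][O:6][C:2](N)=[CH2:3]`. The class of this step gathers steps that start from one molecule, drawn from two public data sets and recomputed at one level, in each of which, as here, a carbon-oxygen bond forms, a carbon-carbon bond breaks, a carbon-carbon single bond becomes a double bond and a carbon-oxygen double bond becomes a single bond. Of a structure only the changing bonds, and which of them have an atom in common, decide on membership; 10 non-hydrogen atoms is the largest member's size.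

What kind of molecule do you have on the left? A primary amide with a terminal alkyne on its methylene carbon. Count the atoms and you find the same set on both sides of the arrow: this is one molecule rearranged, with nothing added and nothing taken away. Which bonds change? O6-C9 forms, a new bond between the amide oxygen and the alkyne carbon. C3-C9 breaks, and that parts the methylene carbon from the alkyne. C2-O6 drops to a single bond, and C2-C3 rises to a double bond. Where do the reacting atoms stand at the saddle point? C2, C3, C9 and O6 form a ring of four atoms there. And what is new in the product? O6 now bridges C2 and the ethynyl group, C3 is a methylene end, and C2 bears the amino group, O6 and the new double bond.

The two barriers told here count from the minimum at the reactant end of the path; in this class one molecule passes through the saddle point; all at B3LYP-D3(BJ)/def2-SVP in the gas phase, the geometries and harmonic frequencies too. Zero-point energy is what a molecule's vibrations keep at absolute zero; a barrier takes in its change from starting point to saddle point. With zero-point energy the barrier of this step reads 84.0 kcal/mol, in electronic energy 85.7 kcal/mol: they differ by the correction, -1.7 kcal/mol. -2.4 kcal/mol is the median correction over 244 of the class's steps, and -3.3 kcal/mol to -1.3 kcal/mol holds four in five of them; the step told here lies inside that range. With only the electronic barrier of a further step in hand: take off 2.4 kcal/mol, keep 1.1 kcal/mol as margin; at least four of five counted steps lay inside. Here: 83.3 kcal/mol with the median correction, 84.0 kcal/mol by the calculation: 0.7 kcal/mol apart, inside the margin.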